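In `c12ccccc2c(-c2c(=O)n(O)c3c(c2)cc(OC)[c:6]([cH:4]3)OC)ccc1.[CH3:9]>>c12c(cc(-c3c4ccccc4ccc3)c(=O)n2O)C=C(OC)[C:6](OC)[C@H:4]1[CH3:9]`, C4 is a ring carbon bearing one hydrogen. Its two ring neighbours are C6, which bears a methoxy group, and a ring-fusion carbon bonded to the ring nitrogen, which carries a hydroxy group. The ring atom next to C6 on the other side bears a second methoxy group. The naphthyl group and the carbonyl group stand on the nitrogen-containing ring, which holds neither C4 nor C6. The incoming species is the methyl radical, with C9 as its carbon. The change drawn is an attack of a small carbon radical at a ring carbon of a six-membered aromatic ring. The new bond is C4-C9, and C4 keeps its hydrogen, so C4 carries both a hydrogen and a methyl group in the product. C4-C6 falls to a single bond, and C6, with its methoxy group, is the radical carbon of the product. The open questions concern geometry and energy. How long is the forming bond at the saddle point, and how much has C4-C6 changed there? The substrate has C4-C6 measuring 1.37 Å at the path's start. The calculation locates C4-C9 measuring 2.17 Å at the saddle point, beside a C4-C6 length of 1.40 Å in the transition structure. Next come C4-C9 measuring 1.55 Å at the product end and C4-C6 measuring 1.50 Å at the product end. How high is the barrier, and where does the step finish in energy? The measure is gas-phase electronic energy, from the isolated molecules. Behind both energies and geometries stands the neural network potential OrbMol v2. The addition of the methyl radical to C4 has a barrier of 8.8 kcal/mol. The overall step has a -16.7 kcal/mol reaction energy, between the separated, relaxed molecules of both sides. The barrier comes from one starting conformer. The potential approximates ωB97M-V/def2-TZVPD. To match DFT on steps of this kind, the energy of the separated reactants was raised by four tenths of a kcal/mol.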